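Two bonds change their connectivity in `c1ccc(O/[CH:6]=[CH:8]/[CH2:5][O:7][C:9]#[N:3])cc1>>c1ccc(O[C@H:6]([N:3]=[C:9]=[O:7])[CH:8]=[CH2:5])cc1`. As drawn, the reactant is an allyl cyanate whose alkene carries a phenoxy group at the far end, and the product is an allyl isocyanate with a terminal vinyl group. N3-C6 forms and O7-C5 breaks, and the reacting atoms form a ring of six atoms at the transition state.

Atom by atom, the IAO charge, at B3LYP-D3(BJ)/def2-SVP, in e at the reactant end of the path, then at the transition state, then at the product end: N3 -0.34, -0.46, -0.33; C9 0.30, 0.34, 0.50; O7 -0.30, -0.41, -0.35; C5 -0.04, -0.11, -0.27; C8 -0.26, -0.23, -0.15; C6 0.11, 0.20, 0.20. N3 is the terminal nitrogen of the cyanate group, bonded in the reactant to C9 alone. For this nitrogen, of the three places it is at the transition state that N3 is most negative: by 0.12 e against the reactant end of the path, by 0.13 e against the product end. O7 is the cyanate oxygen, placed between C9 and the allylic methylene carbon C5. In the calculation, on the way to the transition state N3 and O7 have become more negative by 0.12 e and 0.11 e: the two largest such shifts among the labelled atoms.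

The Wiberg bond orders (IAO basis, at B3LYP-D3(BJ)/def2-SVP) of the bonds that change, again at the reactant end of the path, the transition state and the product end: N3-C6 0.00, 0.12, 0.97; O7-C5 0.81, 0.29, 0.00; C9-O7 1.20, 1.51, 1.89; C5-C8 1.07, 1.48, 1.97; N3-C9 2.73, 2.40, 1.96; C8-C6 1.77, 1.42, 0.99. O7-C5 is the allylic carbon-oxygen bond of the reactant, and N3-C6 joins the nitrogen to the carbon that bears the phenoxy group. By the computed orders, of the bonds that form or break, O7-C5, which breaks, has come furthest at the transition state, 65% of its change in bond order, and N3-C6, which forms, least, 12%. O7-C5 makes up 65% of the stretching of the two forming and breaking bonds in the transition state's imaginary mode (197i cm-1): the largest share. Added up over the changing bonds that end at one atom, the Wiberg orders at the reactant end of the path, at the transition state and at the product end come to: N3 (N3-C6 and N3-C9): 2.73, 2.52, 2.93, lowest at the transition state; O7 (O7-C5 and C9-O7): 2.01, 1.80, 1.89, at the transition state neither lowest nor highest by as much as 0.10. Where a labelled atom with two or more changing bonds is more negative at the transition state than at either end of the path, the sum of these bonds' orders is lowest at the transition state, by 0.10 or more against both ends, in 95 of every 100 such atoms in the steps computed for this set as this one was, neither lowest nor highest by that much in 5, and highest in 0; N3 belongs to the 95 with the lowest sum at the transition state. For the passage of the cyanate group from C5 to C6 the calculation gives a barrier in electronic energy above the reactant at its lowest located minimum at ωB97M-V/def2-TZVP//B3LYP-D3(BJ)/def2-SVP in the gas phase that comes to 14.2 kcal/mol.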